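`CO[C:4](c1ccccc1)(c1ccccc1)[CH:1]1[CH2:7][CH2:5][N:3]([C:6](Nc2ccc(S(=O)(=O)N(C)C)cc2)=[S:9])[CH2:2][CH2:8]1`

The part that moves is the ring C8-C2-N3-C5-C7-C1, drawn here: `CO[C:4](c1ccccc1)(c1ccccc1)[CH:1]1[CH2:7][CH2:5][N:3]([C:6](Nc2ccc(S(=O)(=O)N(C)C)cc2)=[S:9])[CH2:2][CH2:8]1` What happens here is a piperidine ring moving out of its chair. Across the ring from C1 sits N3, which carries C6, a carbon with sulfur S9 on it and an amino arm running out to a benzene ring with a sulfonamide at its far end. On C1 sits C4, which holds a methoxy group and two phenyl rings. The chair is the one in which C4 on C1 is equatorial. The neural network potential OrbMol v2 produced both energies and geometries.

The forecaster took the familiar cost of leaving a chair as the baseline, with a crest of nearly eclipsed torsions on the way to a floppy twist-boat. The forecaster reasoned that N3 was almost planar, its lone pair delocalised into the carbon-sulfur double bond, and that this flattened that end of the ring and softened its torsions, placing the crest a little lower than in cyclohexane. With no substituents on C2, C8, C5 or C7, the sulfur and the amino arm met only ring hydrogens, and that strain was judged to persist along the path and largely cancel. The large group on C1 was thought comfortable at the start and able to sit pseudo-equatorial in the twist-boat, at the price of some gauche contact with C7 and C8. That penalty was judged small and partly repaid by dispersion contacts between the phenyl rings and the ring hydrogens. The distant sulfonamide arm was treated as a spectator, and the forecaster committed to both figures on that reckoning.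

The calculated path comes next. The ring starts as a chair and finishes as a boat-like form. The ring's puckering amplitude is 0.57 Å in the chair, 0.62 Å at the top of the barrier and 0.77 Å in the boat-like form. At the top of the barrier the tilt about N3-C6, counted from flat, comes to about 15°. Barriers count from the starting form, as gas-phase electronic energy. The climb costs a barrier of 9.5 kcal/mol. One starting conformer lies behind the barrier. For the barrier the guess was 10.5 kcal/mol, 1.0 kcal/mol too high. The potential aims to copy ωB97M-V with def2-TZVPD. The second minimum sits 6.8 kcal/mol above the first. On the end minus the start the forecaster offered 5.5 kcal/mol, which is 1.3 kcal/mol too low. The boat-like form faces a barrier of 2.7 kcal/mol for the way back. The step stops short of the other chair, which was not calculated.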